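Put yourself where the forecaster stood. It could see the structures, the bonds that change, the level and the medium; it could see no number from the calculation. On the page the step is this: `Cc1c2NC=N[C@@H](n2c(C)n1)[NH2+:3][C@:11](Oc1ccccc1)([O-:4])OC(C)(C)C.c1ccc[c:8](=[O:5])[nH:9]1>>CC(C)(O[C@:11](Oc1ccccc1)([NH:3][C@@H]1n2c(NC=N1)c(C)nc2C)[OH:4])C.c1cc[n:9][c:8](c1)[OH:5]`

As drawn, the step is a proton relay through 2-pyridone which converts a zwitterionic tetrahedral adduct into the neutral form.

Read the left side as you would read any drawing. The substrate `c1ccc(cc1)O[C@:11]([NH2+:3][C@@H]1n2c(NC=N1)c(C)nc2C)(OC(C)(C)C)[O-:4]` has a positively charged nitrogen, N3, which bears two hydrogens, one of them H3, and is bonded to C11. C11 also carries the negatively charged oxygen O4, a phenoxy group and a tert-butoxy group. The pyridone `c1ccc[c:8]([nH:9]1)=[O:5]` has H9 on its ring nitrogen N9, and O5 doubly bonded to C8. On the right side the former H9 sits on O4, the former H3 sits on O5, and the ring molecule is the hydroxypyridine `c1[c:8]([OH:5])[n:9]ccc1`. Two bonds form, O4-H9 and H3-O5, and two break, N3-H3 and N9-H9.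

The forecaster reasoned that the charges on N3 and O4 were poorly stabilised in the gas phase. It judged O4 to be a very strong base and N3 a strong acid. It concluded that charge neutralisation should strongly favour both transfers. The forecaster expected H9 to lean towards O4 and H3 to lean towards O5 in the reactant. The forecaster thought the heavy atoms should move only slightly. It expected the loss of zero-point energy in the two moving hydrogens to reduce the barrier further. It thought the free-energy correction should change little.

The forecaster reasoned that O4 would be the stronger driving partner. It expected H9 to be largely delivered to O4 at the saddle. The forecaster expected a short O4-H9 bond there. The forming H3-O5 bond should be the longer of the two, with H3 shared with N3.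

Now for the calculation. Energies and coordinates were produced by OrbMol v2, which is a neural network potential. Energies are gas-phase free energy (low modes after Grimme, 298 K, 1 atm), measured from the minimum at the start of the path; in that minimum the molecules lie together as one complex.

The climb comes out as a barrier of 1.8 kcal/mol. The blind guess of 3.0 kcal/mol for the barrier ended up 1.2 kcal/mol too high. Across the step the calculation finds a reaction energy of -3.7 kcal/mol between the path's two minima, with the products together as one complex. Just one starting conformer and arrangement of the partners was followed.

Now the bonds that break. The reactant has an N3-H3 length of 1.05 Å at the reactant end of the path, and the transition state has an N3-H3 length of 1.32 Å in the transition state. For the ring nitrogen of the pyridone, the reactant has N9-H9 at 1.04 Å in the path's first minimum, and the transition state has N9-H9 at 1.12 Å at the transition state. N9-H9 at the transition state, 1.12 Å, is shorter than N3-H3, 1.32 Å.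

GFN2-xTB provided the Wiberg bond orders. In those terms the transition state carries an N3-H3 bond order of 0.41 in the transition state and an N9-H9 bond order of 0.65. The same structure also has a C11-O4 bond order of 1.21 and an O5-C8 bond order of 1.33.

That leaves the bonds that form. The saddle point shows an O4-H9 bond order of 0.23. The product has an O4-H9 separation of 1.00 Å at the product end of the path, and the transition state has O4-H9 measuring 1.42 Å at the transition state. The guess of 1.15 Å for O4-H9 was 0.27 Å too short.

On the other side of the ring of moving hydrogens, the saddle point shows an H3-O5 bond order of 0.46. The product has H3-O5 of length 0.99 Å at the path's end, and the transition state has an H3-O5 distance of 1.19 Å in the transition state. The forecast of 1.35 Å for H3-O5 ended up 0.16 Å too long. The potential aims to copy ωB97M-V/def2-TZVPD. A correction fitted to DFT on similar steps lowered the energy of the saddle point by three tenths of a kcal/mol.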